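`CC(C)(C)[N:4]=[N+:3]=[N-:2].C[C:1]#[C:5]Br>>CC(C)(C)[n:4]1[n:3][n:2][c:1](C)[c:5]1Br`

`Fc1cccc([N:4]=[N+:3]=[N-:2])c1.C[C:1]#[C:5]Br>>C[c:1]1[n:2][n:3][n:4](-c2cccc(F)c2)[c:5]1Br`

The pair shown is made of two reactions of a single class: from left to right as drawn, a 1,3-dipolar cycloaddition of an azide to an alkyne each time.

One group separates the two structures: the substituent on N4 of the azide, a tert-butyl group in the tert-butyl member and a 3-fluorophenyl group in the 3-fluorophenyl member. On the left-hand side of each reaction stand two molecules: the azide, a chain of N4, N3 and N2 with formal charges on N3 and N2, and the alkyne, whose triple bond C5-C1 joins the bromine-bearing C5 to the methyl-bearing C1. On the right-hand side of each reaction stands one molecule, a five-membered ring of N4, N3, N2, C1 and C5 that carries no formal charges. The right-hand side has two bonds that the left-hand side lacks: N4-C5 forms, and N2-C1 forms. No bond breaks as drawn; C5-C1 and the azide bonds N4-N3 and N3-N2 become ring bonds between the same atoms. The changed group is bonded directly to N4 on both sides, an atom whose bonds change: on the left it stands at the end of the azide chain, on the right on the ring nitrogen joined to C5. In the 3-fluorophenyl member the fluorine lies on the phenyl ring, meta to the carbon bonded to N4.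

Structures are not part of the comparison: reactants and products are those of B3LYP-D3(BJ)/def2-SVP, and so are the harmonic frequencies; only the kind of energy changes; level and medium stay B3LYP-D3(BJ)/def2-SVP and the gas phase; right-hand side less left-hand side, taken between the separate, relaxed molecules of the two sides: that is either member's reaction energy; a difference of 1.0 kcal/mol or less is too close to call; above that, the lower reaction energy is the more negative or less positive one; a molecule's zero-point-corrected energy takes in, beside the electronic energy, the energy that its harmonic vibrations keep at absolute zero.

For the reaction energy in electronic energy the calculation returns -73.3 kcal/mol for the tert-butyl member and -70.3 kcal/mol for the 3-fluorophenyl member; the two differ by 3.0 kcal/mol, with the tert-butyl member the lower.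

In the zero-point-corrected energy, -68.9 kcal/mol is computed as the reaction energy of the tert-butyl member, -66.4 kcal/mol as that of the 3-fluorophenyl member, so that the tert-butyl member lies 2.5 kcal/mol lower.

The 3-fluorophenyl member's reaction energy less the tert-butyl member's equals the energy of an exchange on paper, in which the 3-fluorophenyl member's reaction runs forwards and the tert-butyl member's backwards.

The shifts from electronic energy to the zero-point-corrected energy are +4.4 kcal/mol (the tert-butyl member) and +3.9 kcal/mol (the 3-fluorophenyl member); with its sign, the difference is +3.0 kcal/mol before and +2.5 kcal/mol after the change, 0.5 kcal/mol apart.

The count for this class covers 420 pairs built from 327 reactions: a reaction energy shifts by 5.0 kcal/mol in the median, a difference by 0.1 kcal/mol (sizes only); eight in ten differences change by 0.3 kcal/mol at most; ranking is possible in electronic energy for 264 pairs: in the zero-point-corrected energy the ranking comes out the same in 255, opposite in none, too close to call in 9; this pair is part of that count.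

Looking ahead to the next pair of this class, the difference in the zero-point-corrected energy can be put equal to the one in electronic energy, a rule that is off by 0.3 kcal/mol or less eight times out of ten; of the 264 ranked pairs the ranking survives in 255; one reaction energy alone shifts by 5.0 kcal/mol in the median, at least double the 0.1 kcal/mol of a difference; agreement between the two settings is counted; the accuracy of the harmonic treatment is a separate matter.

This pair: a change of 0.5 kcal/mol in the difference, outside the 0.3 kcal/mol that covers eight pairs in ten; in electronic energy as in the zero-point-corrected energy, the lower reaction energy belongs to the tert-butyl member.

How often such an estimate holds was counted on some computed cases of the class; for further cases it may hold less often.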